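Question: for the fragmentation `[H]/N=[CH:2]/[N:3]=[C:6](/C)[CH:7]=O>>C[C:6]#[N:3].[H]/N=[CH:2]/[CH:7]=O`, what would somebody forecast from the structures alone for the barrier, for the two breaking bonds at the saddle point and for the position of the transition state, and what does the calculation give?

The forecaster could see the drawn reactant `[H]/N=[CH:2]/[N:3]=[C:6](/C)[CH:7]=O`, the two products `C[C:6]#[N:3]` and `[H]/N=[CH:2]/[CH:7]=O`, and the bonds that change; it could see no energy, no length and no bond order. What the drawings show is this. In the reactant, N3 stands between C2 and C6, and C6 carries a methyl group and the formyl carbon C7. In the products, C7 is bonded to C2, and C6 and N3 belong to a molecule of their own. C7-C2 forms. C6-C7 breaks. C2-N3 breaks. The four reacting atoms C2, N3, C6 and C7 make up a ring of four atoms at the transition state.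

From there the forecaster reasoned toward a barrier. It reasoned that C2 should take up the incoming formyl carbon readily. The forecaster argued that the carbonyl group would let C7 bridge two carbon atoms at once. The forecaster thought that the strength of the new nitrile and the conjugation of the other product should drive the step. It reasoned that the polar groups would soften the cost of a four-membered arrangement, so it expected a barrier that could be overcome.

On the lengths, the forecaster expected C2-N3 to be well stretched at the transition state, since it thought the lone pair on N3 would assist that cleavage. The forecaster pictured C7 as a bridging atom, so it expected C6-C7 to be stretched further than C2-N3. On the position, the forecaster judged that the transition state should lean to neither side, and its guess was central.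

Now the calculation, geometry before energy. The saddle point shows C7-C2 at 1.82 Å and C6-C7 at 1.60 Å and C2-N3 at 2.06 Å at the transition state. Around the formyl carbon, C7-C2 at the transition state, 1.82 Å, is longer than C6-C7, 1.60 Å. For what comes next, by bond order is meant the Wiberg bond order in the IAO basis, by charge the IAO charge, at B3LYP-D3(BJ)/def2-SVP on the data set's geometries. The two breaking bonds differ in what remains of them: the bond order of C6-C7 at the transition state, 0.73, is larger than that of C2-N3, 0.32. The forming bond shows a C7-C2 bond order of 0.56 at the transition state, and the bond that ends up in the nitrile shows a C6-N3 bond order of 2.06. On how far each breaking bond has come: C6-C7 has made 23% of its change in bond order, and C2-N3 has made 71% of its change in bond order. For the forming bond, C7-C2 has made 56% of its change in bond order. Set against each of the other two, the carbon-carbon bond that breaks comes out the same way: at the transition state, C6-C7 is less advanced than C7-C2, and at the transition state, C6-C7 is less advanced than C2-N3. Over the three bonds, on average the three forming and breaking bonds stand at 50% of their change in bond order at the transition state.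

The question of height needs a convention: unless something else is named, an energy here is an electronic energy at B3LYP-D3/TZVP in the gas phase, and a barrier is counted from the reactant as the data set optimised it on its own. The RGD1 data set gives the energies, at B3LYP-D3/TZVP; ours, on the set's geometries, are the bond orders and charges, at B3LYP-D3(BJ)/def2-SVP; the set assigned the saddle point to this reaction with a trained classifier, and it reports no path followed from it at a DFT level. For the forward direction the calculation gives an 81.8 kcal/mol barrier in electronic energy at B3LYP-D3/TZVP in the gas phase (above the reactant as the data set optimised it on its own). Between the two sides it gives a 4.7 kcal/mol reaction energy in electronic energy at B3LYP-D3/TZVP in the gas phase (between the molecules of the two sides, each as the data set optimised it on its own). For the way back it gives a reverse barrier of 77.1 kcal/mol in electronic energy at B3LYP-D3/TZVP in the gas phase (above the separate products, each as the data set optimised it on its own).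

The verdicts come item by item. On the height: the blind forecast of 36.0 kcal/mol for the barrier in electronic energy at B3LYP-D3/TZVP in the gas phase (above the reactant as the data set optimised it on its own) was 45.8 kcal/mol too low. On the carbon-carbon bond that breaks: the blind forecast of 2.10 Å for C6-C7 at the transition state was 0.50 Å too long. On the carbon-nitrogen bond that breaks: the forecast of 1.95 Å for C2-N3 was 0.11 Å too short, which counts as a hit. On the position of the saddle point: the blind forecast that the transition state would be central holds: the saddle point is central.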